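`CS(=O)(=O)[N:6]=[N+:1]=[N-:2].FC(F)(F)OC[C:8]#[CH:7]`

Study notes, azide plus alkyne. Groups first: N6 carries the methanesulfonyl group, C8 carries a methylene that bears the trifluoromethoxy group, and C7 carries a hydrogen. N2 is the bare terminal nitrogen of the azide, and N1 sits between N6 and N2.

The whole step as drawn: `CS(=O)(=O)[N:6]=[N+:1]=[N-:2].FC(F)(F)OC[C:8]#[CH:7]>>CS(=O)(=O)[n:6]1[n:1][n:2][cH:7][c:8]1COC(F)(F)F`.

The step drawn here, read from left to right, is a 1,3-dipolar cycloaddition of an azide to an alkyne.

Two bonds form, N6-C8 and N2-C7. The product holds a five-membered ring.

The forecaster reasoned that the sulfonyl group would pull electron density out of the azide and let it react more readily than a simple alkyl azide. It reasoned that the alkyne would be neither strongly donating nor strongly accepting, so the azide side should govern the barrier. The forecaster expected C8 next to N6 to add something to the barrier. From these effects the barrier was expected to stay somewhat below that of a plain alkyl azide.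

For the reaction energy, the forecaster reasoned that one carbon-carbon pi bond and one nitrogen-nitrogen pi bond would turn into two carbon-nitrogen sigma bonds. It expected that exchange to run strongly downhill. It expected the new ring to add to the gain and the sulfonyl group on the ring nitrogen to temper it slightly.

Now the height of the climb. The level is ωB97M-V/def2-TZVP//B3LYP-D3(BJ)/def2-SVP in the gas phase, the energies are given in electronic energy and a barrier is counted from the separated molecules, unless something else is named. For this step the calculation finds a barrier of 17.1 kcal/mol in electronic energy above the separated molecules at ωB97M-V/def2-TZVP//B3LYP-D3(BJ)/def2-SVP in the gas phase. The blind forecast of 23.5 kcal/mol for the barrier in electronic energy above the separated molecules at ωB97M-V/def2-TZVP//B3LYP-D3(BJ)/def2-SVP in the gas phase lies 6.4 kcal/mol over the calculated value.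

The same structures go through other levels next. Level after level on the same structures (the saddle point and the minima on both sides, from B3LYP-D3(BJ)/def2-SVP), the barrier in electronic energy above the separated molecules in the gas phase reads 8.9 kcal/mol at B3LYP-D3(BJ)/def2-SVP, 20.0 kcal/mol at M06-2X/def2-TZVP, 19.9 kcal/mol at ωB97X-D/def2-TZVP and 17.1 kcal/mol at ωB97M-V/def2-TZVP. With B3LYP-D3(BJ)/def2-SVP as the reference, M06-2X/def2-TZVP//B3LYP-D3(BJ)/def2-SVP gives a barrier, counted from the separated molecules, that is 11.1 kcal/mol higher, in electronic energy in the gas phase. In the same way, with B3LYP-D3(BJ)/def2-SVP as the reference, ωB97X-D/def2-TZVP//B3LYP-D3(BJ)/def2-SVP gives a barrier, counted from the separated molecules, that is 11.0 kcal/mol higher, in electronic energy in the gas phase.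

Last, where the step leads. The step carries a reaction energy of -60.6 kcal/mol in electronic energy between the minima at the two ends of the path at ωB97M-V/def2-TZVP//B3LYP-D3(BJ)/def2-SVP in the gas phase. The path also has a reaction energy of -59.8 kcal/mol in electronic energy between the minima at the two ends of the path at B3LYP-D3(BJ)/def2-SVP in the gas phase. The two sides show a reaction energy of -67.0 kcal/mol in electronic energy between the separate, relaxed molecules of the two sides at ωB97M-V/def2-TZVP//B3LYP-D3(BJ)/def2-SVP in the gas phase. The blind forecast of -55.0 kcal/mol for the reaction energy in electronic energy between the separate, relaxed molecules of the two sides at ωB97M-V/def2-TZVP//B3LYP-D3(BJ)/def2-SVP in the gas phase lies 12.0 kcal/mol over the calculated value.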